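`C[C:5](C)=[S+:7][O-:1].COC(=O)[C:6](OC(C)=O)=[CH2:8]`

The bonds to make are C5-C8 and O1-C6, as the drawn step requires: `C[C:5](C)=[S+:7][O-:1].COC(=O)[C:6](OC(C)=O)=[CH2:8]>>COC(=O)[C@:6]1(OC(C)=O)[O:1][S:7][C:5](C)(C)[CH2:8]1`. The step drawn here, read from left to right, is a 1,3-dipolar cycloaddition of a sulfine (a thiocarbonyl oxide) to an alkene.

What are the two molecules on the left? The sulfine `C[C:5](C)=[S+:7][O-:1]` has C5 doubly bonded to S7, and S7 carries O1. As drawn, S7 bears a positive formal charge and O1 a negative one, and the molecule is neutral overall. C5 also carries two methyl groups. The alkene `[CH2:8]=[C:6](OC(C)=O)C(=O)OC` has its double bond between C6 and C8. C8 is a methylene end with two hydrogens. C6 carries two groups: a methoxycarbonyl group, attached through its carbonyl carbon, and an acetoxy group, attached through oxygen.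

Which atoms meet? C5 and O1 are the two ends of the sulfine's three-atom unit, and C8 and C6 are the two alkene carbons. C5-C8 forms between the sulfine carbon and the methylene end. O1-C6 forms between the sulfine oxygen and the alkene carbon that bears both groups.

What becomes of the double bonds? C5-S7 drops to a single bond, and C8-C6 drops to a single bond. The drawing has no bond lost entirely.

What stands on the right? The one product, `COC(=O)[C@@:6]1(OC(C)=O)[CH2:8][C:5](C)(C)[S:7][O:1]1`, is a five-membered ring of O1, S7, C5, C8 and C6, with the formal charges on S7 and O1 gone. S7 lies between O1 and C5, and C8 links C5 to C6. C6 now bears two oxygens, O1 and the acetoxy oxygen, and its four different substituents make it a stereocentre, drawn with one configuration.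

All energies are electronic energies in the gas phase; by reaction energy is meant the difference between the separate, relaxed molecules of the two sides; the geometries come from B3LYP-D3(BJ)/def2-SVP and stay the same at both levels. At B3LYP/def2-SVP this step's reaction energy is -31.8 kcal/mol; at B3LYP-D3(BJ)/def2-SVP it is -41.1 kcal/mol: a shift of -9.3 kcal/mol. In this class, with 512 steps counted, the median shift is -9.6 kcal/mol, with eight of ten between -11.6 kcal/mol and -7.4 kcal/mol; this step is among those counted and lies inside that span. As to a further step of the class, the estimate of the reaction energy at B3LYP-D3(BJ)/def2-SVP is the value at B3LYP/def2-SVP less 9.6 kcal/mol, allowing 2.2 kcal/mol, that span's farthest reach from its median; what the margin covers is the shift's spread among the counted steps, not the error of either level. This step by the rule: -31.8 kcal/mol less 9.6 kcal/mol comes to -41.4 kcal/mol, against -41.1 kcal/mol at B3LYP-D3(BJ)/def2-SVP, a gap of 0.3 kcal/mol, inside the margin. The def2-SVP basis is too small for the bonds of oxidised sulfur. On the same geometries the more reliable ωB97M-V/def2-TZVP gives this step a reaction energy of -34.5 kcal/mol.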